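Notes to self on what "the barrier" means for one saddle point. The step: `CC(=O)c1ccc([N+:2](=[CH2:9])[CH-:4]/[CH:7]=[CH:5]/C)cc1>>CC(=O)c1ccc([N:2]2[CH2:9][C@@H:5](C)[CH:7]=[CH:4]2)cc1`. Start with what sits where. N2 carries three things: the aryl ring with an acetyl group para to the nitrogen, the methylene end C9, and the chain that starts at C4. N2 has the formal positive charge and is drawn double to C9. C4 has the formal negative charge and one hydrogen. From C4 the chain runs to C7, and C7 is drawn double to C5. C5 carries the methyl group and one hydrogen, and it is the end of the chain. So the two carbons that have to meet are a bare methylene and a methyl-bearing alkene end.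

Now the product side. C9-C5 forms. C7-C5 drops to a single bond, N2-C9 drops to a single bond, and C4-C7 rises to a double bond. The product contains a five-membered ring made of the nitrogen and four carbons, and the methyl group now stands on a ring carbon.

The step drawn here, read from left to right, is a 1,5-electrocyclisation of a C-vinyl azomethine ylide.

Open questions: how high is the barrier, from where is it counted, and how far does the number move when the method for the energy changes?

Convention for these notes: what follows is electronic energy at ωB97M-V/def2-TZVP on geometries from B3LYP-D3(BJ)/def2-SVP in the gas phase, with each barrier counted from the reactant at its lowest located minimum, wherever nothing else is named. The ring closure costs a 7.3 kcal/mol barrier at ωB97M-V/def2-TZVP//B3LYP-D3(BJ)/def2-SVP in the gas phase, in electronic energy, above the reactant at its lowest located minimum.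

The minimum at the reactant end of the path is a starting point of its own. Counting from there, the same saddle point carries a 7.8 kcal/mol barrier at ωB97M-V/def2-TZVP//B3LYP-D3(BJ)/def2-SVP in the gas phase, in electronic energy, above the minimum at the reactant end of the path.

Next, keep the structures fixed and change only the method for the energy. With the saddle point and the minima on both sides kept as optimised at B3LYP-D3(BJ)/def2-SVP, the barrier in electronic energy above the reactant at its lowest located minimum in the gas phase comes to 8.7 kcal/mol at B3LYP-D3(BJ)/def2-SVP, 9.0 kcal/mol at B3LYP-D3(BJ)/def2-TZVP, 8.6 kcal/mol at M06-2X/6-311+G(d,p), 8.1 kcal/mol at ωB97X-D/6-311+G(d,p) and 7.3 kcal/mol at ωB97M-V/def2-TZVP.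

Now each shift, one at a time. For the basis step, from B3LYP-D3(BJ)/def2-SVP to B3LYP-D3(BJ)/def2-TZVP//B3LYP-D3(BJ)/def2-SVP the barrier, counted from the reactant at its lowest located minimum, moves by 0.3 kcal/mol: the two values count as about the same; both barriers are in electronic energy in the gas phase. Moving to the second functional, from B3LYP-D3(BJ)/def2-SVP to M06-2X/6-311+G(d,p)//B3LYP-D3(BJ)/def2-SVP the barrier, counted from the reactant at its lowest located minimum, moves by 0.1 kcal/mol: the two values count as about the same; both barriers are in electronic energy in the gas phase. And for the third, from B3LYP-D3(BJ)/def2-SVP to ωB97X-D/6-311+G(d,p)//B3LYP-D3(BJ)/def2-SVP the barrier, counted from the reactant at its lowest located minimum, moves by 0.6 kcal/mol: the two values count as about the same; both barriers are in electronic energy in the gas phase.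

Last question: where does the step lead? The closure has a -45.0 kcal/mol reaction energy at B3LYP-D3(BJ)/def2-SVP in the gas phase, in electronic energy, between the minima at the two ends of the path. It also has a -50.7 kcal/mol reaction energy at ωB97M-V/def2-TZVP//B3LYP-D3(BJ)/def2-SVP in the gas phase, in electronic energy, between the minima at the two ends of the path.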